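Start with the two molecules as drawn. The diene `[CH2:4]=[CH:1]/[CH:2]=[CH:6]/Cl` is a four-carbon chain, C4, C1, C2, C6, and its C6 end carries a chlorine. The other partner, `C[C:9]1=[CH:7]CCC1=O`, is a five-membered ring ketone whose ring double bond joins C7 and C9. C9 bears a methyl group and sits next to the carbonyl carbon, while C7 carries only a hydrogen. In the product `C[C@:9]12C(=O)CC[C@H:7]1[CH2:4][CH:1]=[CH:2][C@@H:6]2Cl` two new bonds are drawn, C4-C7 and C6-C9. C4-C1 and C2-C6 each drop to a single bond, C1-C2 rises to a double bond, and C7-C9 drops to a single bond. At the saddle point the reacting atoms form a ring of six, in the exo arrangement.

How hard should this be? The forecaster reasoned that the carbonyl group next to C9 would draw electrons from the diene toward the ring and so help the addition. It also expected a penalty at C9, where methyl, chlorine and carbonyl would all come close as the new bond is made. The forecaster thought that approach to a rigid, substituted ring alkene would add to the cost. For the reaction energy, the forecaster reasoned that trading two pi bonds for two sigma bonds should pay well. It expected part of that payoff to go missing through the lost conjugation of the enone, the new quaternary carbon and the fused ring system.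

Before any energy, the convention: barriers are counted from the separated molecules; unless something else is named they are given in electronic energy, in the gas phase, at ωB97M-V/def2-TZVP//B3LYP-D3(BJ)/def2-SVP. For this addition the calculation finds a 22.3 kcal/mol barrier in electronic energy above the separated molecules at ωB97M-V/def2-TZVP//B3LYP-D3(BJ)/def2-SVP in the gas phase. The blind forecast of 27.0 kcal/mol for the barrier in electronic energy above the separated molecules at ωB97M-V/def2-TZVP//B3LYP-D3(BJ)/def2-SVP in the gas phase came out 4.7 kcal/mol too high. The product side comes out with a reaction energy of -38.1 kcal/mol in electronic energy between the separate, relaxed molecules of the two sides at ωB97M-V/def2-TZVP//B3LYP-D3(BJ)/def2-SVP in the gas phase. On that number, the blind forecast of -35.0 kcal/mol for the reaction energy in electronic energy between the separate, relaxed molecules of the two sides at ωB97M-V/def2-TZVP//B3LYP-D3(BJ)/def2-SVP in the gas phase came out 3.1 kcal/mol too high.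

The same saddle point can also be counted from another starting point. The two partners form a complex on their way in, and from there the climb is a 24.1 kcal/mol barrier in electronic energy above the complex of the two partners at ωB97M-V/def2-TZVP//B3LYP-D3(BJ)/def2-SVP in the gas phase.

Next, the method. On the geometries optimised at B3LYP-D3(BJ)/def2-SVP, the saddle point's and those of the minima on both sides, the barrier in electronic energy above the separated molecules in the gas phase comes to 14.8 kcal/mol at B3LYP-D3(BJ)/def2-SVP, 15.5 kcal/mol at B3LYP-D3(BJ)/6-31G(d), 21.4 kcal/mol at M06-2X/def2-TZVP and 22.3 kcal/mol at ωB97M-V/def2-TZVP. Set against the geometry's own level, in electronic energy in the gas phase, the change from B3LYP-D3(BJ)/def2-SVP to M06-2X/def2-TZVP//B3LYP-D3(BJ)/def2-SVP raises the barrier, counted from the separated molecules, by 6.6 kcal/mol. For the other double-zeta basis, in electronic energy in the gas phase, the change from B3LYP-D3(BJ)/def2-SVP to B3LYP-D3(BJ)/6-31G(d)//B3LYP-D3(BJ)/def2-SVP moves the barrier, counted from the separated molecules, by 0.7 kcal/mol, which counts as about the same.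

Last comes the medium. Going from the gas phase to the SMD (solvation model based on density) continuum model of toluene at B3LYP-D3(BJ)/def2-SVP, in electronic energy, moves the barrier, counted from the separated molecules, by 0.9 kcal/mol, which counts as about the same. With the polar solvent, going from the gas phase to the SMD (solvation model based on density) continuum model of acetonitrile at B3LYP-D3(BJ)/def2-SVP, in electronic energy, moves the barrier, counted from the separated molecules, by 0.2 kcal/mol, which counts as about the same.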